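Read the groups on the reacting atoms straight off this drawing: `COC(=O)[N-:3][N+:5](C)=[CH2:2].Fc1cccc([C:4]#[CH:8])c1>>COC(=O)[N:3]1[N:5](C)[CH2:2][CH:8]=[C:4]1c1cccc(F)c1`. The step drawn here, read from left to right, is a 1,3-dipolar cycloaddition of an azomethine imine to an alkyne.

On the left, N3 carries a methoxycarbonyl group and the formal negative charge. N3 is bonded to N5, which carries a methyl group and the formal positive charge. N5 is double-bonded to C2, a methylene end with two hydrogens and no other substituent. The partner is a terminal alkyne: C8 carries one hydrogen, and C4 carries a phenyl ring with a fluorine at the meta position.

On the right stands one neutral molecule, built around a five-membered ring of N3, N5, C2, C8 and C4. Two bonds form: C2-C8 joins the methylene end to the hydrogen-bearing alkyne carbon, and N3-C4 joins the nitrogen with the methoxycarbonyl group to the aryl-bearing alkyne carbon. C2-N5 drops to a single bond, and neither formal charge appears in the product. C8-C4, a triple bond in the alkyne, is a double bond in the ring. That ring double bond has the aryl group at one end, next to N3, and a single hydrogen at the other end, next to the ring methylene C2. In the product, N5 has three single bonds, to N3, C2 and its methyl group. N3 also has three single bonds, to N5, C4 and the carbonyl carbon.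

The two levels differ in how the energy is computed, not in the structures: the geometries are those of B3LYP-D3(BJ)/def2-SVP; the comparison is of electronic energies in the gas phase; each reaction energy is taken between the separate, relaxed molecules of the two sides. The reaction energy of this step is -66.3 kcal/mol at B3LYP-D3(BJ)/def2-SVP, -57.1 kcal/mol at B3LYP-D3(BJ)/def2-TZVP: a shift of +9.2 kcal/mol. Over 448 counted steps of this class, the median shift is +9.2 kcal/mol and eight of ten fall between +8.2 kcal/mol and +10.2 kcal/mol; this step is among those counted and lies inside that span. As to a further step of the class, add 9.2 kcal/mol to its reaction energy at B3LYP-D3(BJ)/def2-SVP to estimate the one at B3LYP-D3(BJ)/def2-TZVP; 1.0 kcal/mol is the margin (how far that span reaches from its median); the margin is on the shift between the two levels alone, not on how accurate either level is. Worked on this step, -66.3 kcal/mol plus 9.2 kcal/mol makes -57.1 kcal/mol: the value at B3LYP-D3(BJ)/def2-TZVP, to the tenth; the rule aside, 9.2 kcal/mol separates the value at B3LYP-D3(BJ)/def2-SVP from the value at B3LYP-D3(BJ)/def2-TZVP.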